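Step to keep in my head, for later me: `CC(=O)[CH:6]=[N+:3]=[N-:9].c1ccc([C:8]#[CH:7])nc1>>CC(=O)[C@H:6]1[N:3]=[N:9][CH:7]=[C:8]1c1ccccn1`.

On seeing it the forecaster thought of C6 as the nucleophilic end of the diazo unit and of N9 as its electrophilic end. The step drawn here, read from left to right, is a 1,3-dipolar cycloaddition of a diazo compound to an alkyne. Partner A is `CC(=O)[CH:6]=[N+:3]=[N-:9]`, which bears N3, C6 and N9, and partner B is `[CH:7]#[C:8]c1ccccn1`, which bears C7 and C8.

The drawing itself: C6 carries the acetyl group and one hydrogen, C7 carries one hydrogen, and C8 carries the pyridine ring through the ring carbon next to the ring nitrogen. Two new bonds have to appear, C6-C8 and N9-C7, and they close a five-membered ring made of C6, N3, N9, C7 and C8. C6-N3 drops to a single bond in the product. There N3 and N9 are joined by a double bond, and so are C7 and C8.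

The forecaster reasoned that the acetyl group would pull density away from C6. It expected this to make C6 a poorer nucleophile than an unsubstituted diazo carbon, and it reasoned that the barrier should therefore go up. The forecaster argued that the pyridine ring would draw density out of the alkyne, and it mistakenly judged that this should make C8 the site that C6 attacks, though an acceptor on C8 makes the far carbon, C7, the electrophilic one. It concluded that C6-C8 should be clearly more advanced at the saddle point, and that N9-C7 should trail behind it. It reasoned that the loss of the triple bond would cost energy. The forecaster assumed that the cycloaddition would be strongly exothermic, and it inferred that the saddle point should come while both forming bonds were still long. To the forecaster that meant an early transition state. From all this it guessed one figure for the barrier and one length for each forming bond, with N9-C7 the longer of the two.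

Now the optimised structures. The saddle point of the calculation has a single imaginary frequency of 479i cm-1. Taking that mode apart, of the stretching of the two forming bonds in the imaginary mode, C6-C8 makes up 57%. Along the path the bonds change in one stage. The reacting atoms form a ring of five atoms there, and the acetyl group is s-trans, its oxygen on the side of its bond to C6 away from the double bond C6-N3.

How far apart are the two carbons that must bond? The computed structure has C6-C8 at 2.22 Å at the transition state. The forecast of 2.25 Å for C6-C8 proved 0.03 Å too long, which counts as a hit. Then the nitrogen end: the saddle point holds N9-C7 at 2.21 Å. The forecast of 2.45 Å for N9-C7 proved 0.24 Å too long. For scale, the calculation has C6-C8 at 1.49 Å at the product end of the path and N9-C7 at 1.42 Å.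

Next question: how much bonding has been done at those distances? A note for reading what comes: the charges are IAO charges and the bond orders are of Wiberg's kind, in the IAO basis, at B3LYP-D3(BJ)/def2-SVP. The bond order of C6-C8 at the transition state, 0.30, and that of N9-C7, 0.31, are about the same. Among the bonds already there on the left of the arrow, the calculation has a C6-N3 bond order of 1.27 at the transition state, a C8-C7 bond order of 2.47 and an N3-N9 bond order of 2.27. Counted along the whole path, C6-C8 has made 29% of its change in bond order, and N9-C7 has made 27% of its change in bond order. On average the two forming bonds stand at 28% of their change in bond order. As to its position, the blind forecast that the transition state would be early holds: the saddle point is early.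

How much charge moves between the partners at that point? Partner A has given up 0.08 e of charge at the transition state, and partner B has taken up 0.08 e of charge at the transition state.

Now for energies. The setting, unless another is named: electronic energy with zero-point energy, ωB97M-V/def2-TZVP//B3LYP-D3(BJ)/def2-SVP, the gas phase, with a barrier measured from the separated molecules. On the orbitals of the separate partners, the gap from the HOMO of partner A to the LUMO of partner B at B3LYP-D3(BJ)/def2-SVP, 5.4 eV, is larger than the gap from the HOMO of partner B to the LUMO of partner A at B3LYP-D3(BJ)/def2-SVP, 4.7 eV. What does it cost to bend the two molecules into their saddle-point shapes? The electronic distortion energy of partner A at B3LYP-D3(BJ)/def2-SVP in the gas phase, 20.6 kcal/mol, is larger than that of partner B, 10.9 kcal/mol. Against that stands an electronic interaction energy of -19.0 kcal/mol between the two distorted partners at the transition state at B3LYP-D3(BJ)/def2-SVP in the gas phase. Over the whole step, the calculation gives a -47.8 kcal/mol reaction energy at ωB97M-V/def2-TZVP//B3LYP-D3(BJ)/def2-SVP in the gas phase, in electronic energy with zero-point energy, between the separate, relaxed molecules of the two sides. And the climb itself, on fixed structures? Keeping the structures of the saddle point and of the minima on both sides as B3LYP-D3(BJ)/def2-SVP gave them, the barrier in electronic energy with zero-point energy above the separated molecules in the gas phase is 13.2 kcal/mol at B3LYP-D3(BJ)/def2-SVP, 15.5 kcal/mol at M06-2X/6-31G(d), 12.3 kcal/mol at PBE0-D3(BJ)/def2-SVP, 15.6 kcal/mol at PBE0-D3(BJ)/def2-TZVP and 17.4 kcal/mol at ωB97M-V/def2-TZVP. The blind forecast of 20.0 kcal/mol for the barrier in electronic energy with zero-point energy above the separated molecules at ωB97M-V/def2-TZVP//B3LYP-D3(BJ)/def2-SVP in the gas phase proved 2.6 kcal/mol too high.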